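Before any number is trusted, what has to happen to the atoms? In `C[C:7]#[C:2][CH2:1][C@@H:8]1N[CH2:3]1` the bond C7-H3 forms, while C3-H3 breaks and C1-C8 breaks. Beside these, C8-C3 rises to a double bond, C2-C1 rises to a double bond, and the triple bond C7-C2 drops to a double bond. The molecule comes apart into two: `C[CH:7]=[C:2]=[CH2:1]`, which carries the former H3 on C7, and `N1[CH:3]=[CH:8]1`, a ring of three atoms as drawn, holding the nitrogen beside C3 and C8. At the saddle point the reacting atoms form a ring of six atoms: C7, C2, C1, C8, C3 and H3.

A sceptic asks next what a barrier for this step means. From where is it counted, in what kind of energy, and on which structures? The convention comes ahead of everything else: barriers are counted from the minimum at the reactant end of the path; unless something else is named they are given in electronic energy, in the gas phase, at B3LYP-D3(BJ)/def2-SVP. The saddle point and the minima on both sides were optimised there, and every other level is a single point on those structures.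

How high is the climb at the level of the geometries themselves? The optimised structures yield a barrier of 83.6 kcal/mol in electronic energy above the minimum at the reactant end of the path at B3LYP-D3(BJ)/def2-SVP in the gas phase. What does the same hybrid give once the dispersion term is left away? Here the calculation finds a barrier of 85.4 kcal/mol in electronic energy above the minimum at the reactant end of the path at B3LYP/def2-SVP//B3LYP-D3(BJ)/def2-SVP in the gas phase. And with the two remaining levels? One of them returns a barrier of 88.7 kcal/mol in electronic energy above the minimum at the reactant end of the path at M06-2X/def2-TZVP//B3LYP-D3(BJ)/def2-SVP in the gas phase. The other comes out with a barrier of 88.5 kcal/mol in electronic energy above the minimum at the reactant end of the path at ωB97M-V/def2-TZVP//B3LYP-D3(BJ)/def2-SVP in the gas phase.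

What of the energy between the two ends of the path? The starting level has a reaction energy of 64.0 kcal/mol in electronic energy between the minima at the two ends of the path at B3LYP-D3(BJ)/def2-SVP in the gas phase. Its partner stripped of the dispersion term has a reaction energy of 63.1 kcal/mol in electronic energy between the minima at the two ends of the path at B3LYP/def2-SVP//B3LYP-D3(BJ)/def2-SVP in the gas phase. Then come a reaction energy of 65.8 kcal/mol in electronic energy between the minima at the two ends of the path at M06-2X/def2-TZVP//B3LYP-D3(BJ)/def2-SVP in the gas phase and a reaction energy of 64.7 kcal/mol in electronic energy between the minima at the two ends of the path at ωB97M-V/def2-TZVP//B3LYP-D3(BJ)/def2-SVP in the gas phase.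

How far does each barrier stand from that of the geometries' own level? Taken in the same order: set against B3LYP-D3(BJ)/def2-SVP, B3LYP/def2-SVP//B3LYP-D3(BJ)/def2-SVP raises the barrier, counted from the minimum at the reactant end of the path, by 1.8 kcal/mol, both in electronic energy in the gas phase. Next, set against B3LYP-D3(BJ)/def2-SVP, M06-2X/def2-TZVP//B3LYP-D3(BJ)/def2-SVP raises the barrier, counted from the minimum at the reactant end of the path, by 5.1 kcal/mol, both in electronic energy in the gas phase. Finally, set against B3LYP-D3(BJ)/def2-SVP, ωB97M-V/def2-TZVP//B3LYP-D3(BJ)/def2-SVP raises the barrier, counted from the minimum at the reactant end of the path, by 5.0 kcal/mol, both in electronic energy in the gas phase.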